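`CC(=O)c1ccc([C:7]2=[C:4](C)[CH2:8][N:2]=[N:5][CH2:1]2)cc1>>CC(=O)c1ccc([C:7]([C:4](C)=[CH2:8])=[CH2:1])cc1.[N:2]#[N:5]`

`CCOC(=O)[C:7]1=[C:4](C)[CH2:8][N:2]=[N:5][CH2:1]1>>CCOC(=O)[C:7]([C:4](C)=[CH2:8])=[CH2:1].[N:2]#[N:5]`

Taken from left to right as drawn, the one reaction is a retro-Diels-Alder loss of dinitrogen from a 3,6-dihydropyridazine to a diene and so is the other.

One change separates the two drawings: the group on C7 is a 4-acetylphenyl ring in the 4-acetylphenyl member and an ethoxycarbonyl group in the ethoxycarbonyl member. Left-hand side, both members: one molecule, a six-membered ring running C7, C4, C8, N2, N5, C1 and back to C7, with a methyl group on C4. Right-hand side, both members: two molecules, an open-chain diene with the carbon sequence C1, C7, C4, C8, and dinitrogen, N2 and N5 on their own. Bonds gone: C8-N2 and C1-N5 break, and those are the two links between the nitrogen pair and the carbon chain. Bonds the right-hand side has in a new form: C8-C4 rises to a double bond, C7-C1 rises to a double bond, C4-C7 drops to a single bond, N5-N2 rises to a triple bond. No new connection appears between atoms that were apart on the left-hand side. Now the position of the group. On both sides it hangs on C7, and C7 is itself an atom whose bonds change, through C7-C1 and C4-C7. On the left-hand side C7 is next to C1, one of the two carbons that lose a nitrogen. On the right-hand side C7 is an inner carbon of the diene, between C1 and C4. In the 4-acetylphenyl member a ring carbon is what touches C7, and the acetyl group stands further off, at the para position of that ring; in the ethoxycarbonyl member the carbonyl carbon touches C7, and the ethyl group stands further off, on the oxygen.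

Both reaction energies are defined alike: the difference between the separate, relaxed molecules of the two sides, with the left-hand side subtracted; lower means more negative or less positive, and a lower member is named only where the two differ by more than 1.0 kcal/mol; only the kind of energy changes; level and medium stay B3LYP-D3(BJ)/def2-SVP and the gas phase; reactants and products keep the structures optimised at B3LYP-D3(BJ)/def2-SVP, where their harmonic frequencies are computed as well; each free energy is that of ideal gases at 1 atm and 298.15 K; where one molecule becomes two, vibration is traded for the free motion of a further molecule, and the entropy so gained puts the reaction energy in free energy below the electronic one.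

For the reaction energy in electronic energy the calculation returns -28.7 kcal/mol for the 4-acetylphenyl member and -25.8 kcal/mol for the ethoxycarbonyl member: a difference of 2.9 kcal/mol, and the 4-acetylphenyl member lies lower.

Taken in free energy, the reaction energy is -43.4 kcal/mol in the 4-acetylphenyl member's case and -40.3 kcal/mol in the ethoxycarbonyl member's; the 4-acetylphenyl member's reaction energy is the lower of the two, by 3.1 kcal/mol.

The difference, the ethoxycarbonyl member's reaction energy less the 4-acetylphenyl member's, is itself a reaction energy: that of a formal exchange, the ethoxycarbonyl member's reaction run forwards and the 4-acetylphenyl member's run backwards.

On going from electronic energy to free energy the reaction energy of the 4-acetylphenyl member shifts by -14.7 kcal/mol, the one of the ethoxycarbonyl member by -14.5 kcal/mol; the difference was +2.9 kcal/mol and becomes +3.1 kcal/mol: a change of 0.2 kcal/mol.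

The count for this class covers 315 pairs built from 253 reactions: by size, reaction energies shift by 14.8 kcal/mol in the median and differences change by 0.4 kcal/mol; eight in ten differences change by no more than 0.8 kcal/mol; for the 240 pairs that can be ranked in electronic energy, the ranking in free energy is the same in 216, reversed in none and too close to call in 24; this pair is part of that count.

In the case of one more pair from this class, carry the difference in electronic energy over unchanged; eight times out of ten the difference in free energy lies within 0.8 kcal/mol of that; the lower member stays the lower in 216 of 240 pairs that can be ranked; one reaction energy alone shifts by 14.8 kcal/mol in the median, at least double the 0.4 kcal/mol of a difference; whether the harmonic treatment is right in itself, these counts do not say.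

The rule, applied to this pair, misses by 0.2 kcal/mol, within the 0.8 kcal/mol allowed; the 4-acetylphenyl member stays the lower member, in electronic energy and in free energy.

How often such an estimate holds was counted on some computed cases of the class; for further cases it may hold less often.

B3LYP-D3(BJ)/def2-SVP puts the electronic reaction energies too high: on the same geometries ωB97M-V/def2-TZVP gives -34.6 kcal/mol for the 4-acetylphenyl member and -31.8 kcal/mol for the ethoxycarbonyl member.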